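Bonds to sort out in `CCC=[C:7]=[O:3].CO[C:6](C)=[C:1]=O>>CC/C=[C:7]1\[O:3][C:1](=O)[C@@:6]1(C)OC`: C6-C7 forms, C1-O3 forms, C6-C1 drops to a single bond, and C7-O3 drops to a single bond. As drawn, from left to right, this step is a [2+2] cycloaddition of two ketenes to a 4-alkylidene beta-lactone (the diketene type). Every atom of both molecules stays in the product.

One ketene is `CCC=[C:7]=[O:3]`. Its central carbon is C7, double-bonded to O3 on one side and to a terminal carbon on the other, and that terminal carbon carries an ethyl group and a hydrogen. The other ketene is `CO[C:6](C)=[C:1]=O`. Its terminal carbon, C6, carries a methoxy group and a methyl group and has no hydrogen. Its central carbon, C1, is double-bonded to C6 and to an oxygen of its own that has no label.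

So the two molecules react through different double bonds: the carbon-oxygen one between C7 and O3 in the ethyl ketene, the carbon-carbon one between C6 and C1 in the methoxy ketene. The two remaining double bonds stay as drawn, the one from C7 to the ethyl-bearing carbon and the one from C1 to its unlabelled oxygen.

New in `CC/C=[C:7]1\[O:3][C:1](=O)[C@@:6]1(C)OC` is a four-membered ring of C7, O3, C1 and C6, with O3 as the ring oxygen. C1 is now a ring carbonyl carbon, C6 a quaternary ring carbon bearing the methyl and methoxy groups, and C7 a ring carbon bearing the exocyclic double bond. The product is drawn with a defined configuration at C6 and a defined geometry at that exocyclic double bond.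

In this class two molecules meet at the saddle point; level, geometries and harmonic frequencies: B3LYP-D3(BJ)/def2-SVP, gas phase; both barriers count from the separated molecules. Vibrations keep half a quantum each even at absolute zero: the zero-point energy; its change on the way to the saddle point goes into the barrier. In electronic energy 10.9 kcal/mol, with zero-point energy 12.1 kcal/mol: this reaction's correction comes to +1.2 kcal/mol. Over 272 counted reactions of the class: a median of +1.3 kcal/mol, +0.8 kcal/mol to +1.9 kcal/mol for four in five. Among these reactions a correction of +1.3 kcal/mol brought the electronic barrier to the one with zero-point energy, within a margin of 0.6 kcal/mol, in at least four cases in five. For this reaction the sum is 12.2 kcal/mol, the computed barrier 12.1 kcal/mol: a gap of 0.1 kcal/mol, inside the margin.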